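I take the drawing as it stands: `O=[N+]([O-])/[CH:6]=[CH:1]/[CH:4]=[CH2:9].C[C:5](C(=O)C(F)(F)F)=[CH2:8]>>C[C@@:5]1(C(=O)C(F)(F)F)[CH2:9][CH:4]=[CH:1][C@H:6]([N+](=O)[O-])[CH2:8]1`. C6 carries the nitro group. C5 carries a methyl group and the trifluoroacetyl group. C9 and C8 are methylene ends. Now the bonds. C9-C5 forms. C6-C8 forms. C4-C1 rises to a double bond. C9-C4, C1-C6 and C5-C8 each drop to a single bond. The product holds a six-membered ring.

The step drawn here, read from left to right, is a Diels-Alder reaction. The transition state is endo, with the trifluoroacetyl group as the reference group. Its reacting atoms form a ring of six atoms.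

So what is the barrier of this step? Which number do I quote? How far do the other numbers sit from it?

I fix my convention now: what follows is electronic energy at ωB97M-V/def2-TZVP on geometries from B3LYP-D3(BJ)/def2-SVP in the gas phase, with each barrier counted from the separated molecules, wherever nothing else is named. My starting number is a 16.8 kcal/mol barrier at ωB97M-V/def2-TZVP//B3LYP-D3(BJ)/def2-SVP in the gas phase, in electronic energy, above the separated molecules.

I go through the kinds of energy in turn. With zero-point energy I have an 18.6 kcal/mol barrier at ωB97M-V/def2-TZVP//B3LYP-D3(BJ)/def2-SVP in the gas phase, in electronic energy with zero-point energy, above the separated molecules. For enthalpy I have a 17.8 kcal/mol barrier at ωB97M-V/def2-TZVP//B3LYP-D3(BJ)/def2-SVP in the gas phase, in enthalpy, above the separated molecules. For free energy I have a 32.6 kcal/mol barrier at ωB97M-V/def2-TZVP//B3LYP-D3(BJ)/def2-SVP in the gas phase, in free energy (harmonic, 1 atm), above the separated molecules.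

The treatment after Grimme places each vibration's entropy between that of a harmonic oscillator and that of a free rotor, the softer the vibration the closer to the rotor, and it keeps zero-point energy and enthalpy harmonic. With it I have a 33.2 kcal/mol barrier at ωB97M-V/def2-TZVP//B3LYP-D3(BJ)/def2-SVP in the gas phase, in free energy (low modes after Grimme, 1 atm), above the separated molecules.

The standard state is my last switch. On the harmonic side I note a 30.7 kcal/mol barrier at ωB97M-V/def2-TZVP//B3LYP-D3(BJ)/def2-SVP in the gas phase, in free energy (harmonic, 1 M), above the separated molecules. With the low modes treated I note a 31.3 kcal/mol barrier at ωB97M-V/def2-TZVP//B3LYP-D3(BJ)/def2-SVP in the gas phase, in free energy (low modes after Grimme, 1 M), above the separated molecules.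

Next I keep the geometries and swap the level. With the saddle point and the minima on both sides kept as optimised at B3LYP-D3(BJ)/def2-SVP, the barrier in electronic energy above the separated molecules in the gas phase comes to 9.1 kcal/mol at B3LYP-D3(BJ)/def2-SVP, 16.5 kcal/mol at M06-2X/def2-TZVP, 12.1 kcal/mol at PBE0-D3(BJ)/def2-TZVP, 12.8 kcal/mol at ωB97X-D/def2-SVP and 16.8 kcal/mol at ωB97M-V/def2-TZVP.

I set each of these against the geometry's own level. With B3LYP-D3(BJ)/def2-SVP as the reference, M06-2X/def2-TZVP//B3LYP-D3(BJ)/def2-SVP gives a barrier, counted from the separated molecules, that is 7.4 kcal/mol higher, in electronic energy in the gas phase. Next, with B3LYP-D3(BJ)/def2-SVP as the reference, PBE0-D3(BJ)/def2-TZVP//B3LYP-D3(BJ)/def2-SVP gives a barrier, counted from the separated molecules, that is 3.0 kcal/mol higher, in electronic energy in the gas phase. Then, with B3LYP-D3(BJ)/def2-SVP as the reference, ωB97X-D/def2-SVP//B3LYP-D3(BJ)/def2-SVP gives a barrier, counted from the separated molecules, that is 3.7 kcal/mol higher, in electronic energy in the gas phase.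

Solvent comes last. I start with the two models of the polar medium. The barrier, counted from the separated molecules, moves by 0.3 kcal/mol on the way from the gas phase into a conductor-like polarizable continuum model of acetonitrile, at B3LYP-D3(BJ)/def2-SVP, in electronic energy: the two values count as about the same. Likewise, the barrier, counted from the separated molecules, moves by 0.2 kcal/mol on the way from the gas phase into the SMD (solvation model based on density) continuum model of acetonitrile, at B3LYP-D3(BJ)/def2-SVP, in electronic energy: the two values count as about the same. Now the other medium. The barrier, counted from the separated molecules, moves by 0.2 kcal/mol on the way from the gas phase into a conductor-like polarizable continuum model of toluene, at B3LYP-D3(BJ)/def2-SVP, in electronic energy: the two values count as about the same. Likewise, the barrier, counted from the separated molecules, moves by 0.7 kcal/mol on the way from the gas phase into the SMD (solvation model based on density) continuum model of toluene, at B3LYP-D3(BJ)/def2-SVP, in electronic energy: the two values count as about the same.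

Where does the step lead? The step has a reaction energy of -31.7 kcal/mol at B3LYP-D3(BJ)/def2-SVP in the gas phase, in electronic energy, between the minima at the two ends of the path. The step shows a reaction energy of -36.7 kcal/mol at ωB97M-V/def2-TZVP//B3LYP-D3(BJ)/def2-SVP in the gas phase, in electronic energy, between the minima at the two ends of the path.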